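What came first to the forecaster's mind on seeing `COc1ccc([C:6]2=[CH:4][CH2:5][C:8](=O)[O:2][C@@H:1]2C)cc1>>COc1ccc(/[C:6]([CH:4]=[CH2:5])=[CH:1]\C)cc1.O=[C:8]=[O:2]`? The forecaster thought of one ring that would split into two molecules. As drawn, from left to right, this step is a retro-hetero-Diels-Alder loss of carbon dioxide from a 3,6-dihydro-2-pyranone to a diene.

Read the left side with me. You have a six-membered ring, and one of its members is an oxygen. C8 carries the carbonyl oxygen and is bonded to O2 and to C5. C5 is a methylene carbon lying between C8 and C4. C6 is joined to C4 by the ring double bond and bears the para-methoxyphenyl group, while C1 links C6 to O2 and bears a methyl group. On the right you find the diene and carbon dioxide. So C5-C8 and C1-O2 break, C5-C4, C6-C1 and O2-C8 rise to double bonds, and C4-C6 drops to a single bond.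

Now think along with the forecaster. The forecaster reasoned that C1-O2 and C5-C8 would both stretch at one saddle point. Would they stretch evenly? It reasoned that they would stretch unevenly. The forecaster expected partial positive charge at C1 to spread over the alkene and, mistakenly, into the aryl ring, which sits on C6, the middle carbon of the allyl unit, and so cannot share that charge by conjugation. The forecaster argued that the departing fragment would take up negative charge well. It concluded that C1-O2 would stretch more than C5-C8. And the height of the barrier? The forecaster reasoned that the aryl group would stabilise the product diene and pull the barrier down, and that the methyl group would add some stabilisation at C1. The forecaster judged that these effects would work against the intrinsic cost of splitting the ring. The forecaster pictured both stretched bonds roughly midway between bonded and separated. It concluded that the transition state would be central.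

Now you can turn to the calculation. Unless something else is named, an energy here is an electronic energy at B3LYP-D3(BJ)/def2-TZVP on geometries from B3LYP-D3(BJ)/def2-SVP in the gas phase, and a barrier is counted from the reactant at its lowest located minimum. Set the two ends of the step side by side and you have a reaction energy of -1.4 kcal/mol in electronic energy between the separate, relaxed molecules of the two sides at B3LYP-D3(BJ)/def2-TZVP//B3LYP-D3(BJ)/def2-SVP in the gas phase. How high is the climb between them? The calculation arrives at a 33.9 kcal/mol barrier in electronic energy above the reactant at its lowest located minimum at B3LYP-D3(BJ)/def2-TZVP//B3LYP-D3(BJ)/def2-SVP in the gas phase. The blind forecast of 37.0 kcal/mol for the barrier in electronic energy above the reactant at its lowest located minimum at B3LYP-D3(BJ)/def2-TZVP//B3LYP-D3(BJ)/def2-SVP in the gas phase came out 3.1 kcal/mol too high.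

Next, the geometry, one breaking bond at a time. The path takes you from C5-C8 at 1.52 Å at the reactant end of the path to C5-C8 at 1.76 Å at the transition state. The forecast of 2.05 Å for C5-C8 came out 0.29 Å too long. Now the bond in the ring that joins carbon to oxygen: here the path runs from C1-O2 at 1.44 Å at the reactant end of the path to C1-O2 at 2.22 Å at the transition state. The forecast of 2.20 Å for C1-O2 came out 0.02 Å too short, which counts as a hit.

What does the transition state look like as a whole? By bond order is meant the Wiberg bond order in the IAO basis, by charge the IAO charge, at B3LYP-D3(BJ)/def2-SVP. For the two breaking bonds you read a C5-C8 bond order of 0.62 at the transition state and a C1-O2 bond order of 0.25. And the bonds around them? The optimised structure has a C5-C4 bond order of 1.29, a C6-C1 bond order of 1.39 and a C4-C6 bond order of 1.40. What happens along the way? Along the path the bonds change in one stage, and along the path C1-O2 changes before C5-C8. How far have the breaking bonds come? C5-C8 has made 35% of its change in bond order at the transition state, while C1-O2 has made 73% of its change in bond order. The two breaking bonds have made 54% of their change in bond order on average. The blind forecast that the transition state would be central holds: the saddle point is central. On the same geometries the more reliable ωB97M-V/def2-TZVP gives this step a barrier of 42.5 kcal/mol. ωB97M-V/def2-TZVP also gives this step a reaction energy of +4.4 kcal/mol, though there it is not clearly the better level. Whether the step is uphill or downhill therefore depends on the level.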